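`COC(=O)[C:4](C#N)=[N+:8]=[N-:9].CS[CH:1]=[CH2:2]`

How high is the barrier when this diazo compound adds across the double bond of the sulfide, and how far does that figure shift from one calculation to the next?

Begin with the ring of atoms in which the bonds change: at the transition state the reacting atoms C4, N8, N9, C2 and C1 form a ring of five, and the reaction as drawn is `COC(=O)[C:4](C#N)=[N+:8]=[N-:9].CS[CH:1]=[CH2:2]>>COC(=O)[C@@:4]1(C#N)[N:8]=[N:9][CH2:2][C@@H:1]1SC`.

Take the diazo compound on the left. C4 carries the methyl ester group and the cyano group, and a double bond joins it to N8, which bears a formal plus charge. A second double bond joins N8 to the terminal N9, which bears a formal minus charge. Now take the sulfide. C1 carries a methylthio group and one hydrogen, and a double bond joins it to C2, the methylene end.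

Next, read across the arrow. In the product C4 is bonded to C1, and N9 is bonded to C2, so two bonds form, C4-C1 and N9-C2. The chain C4, N8, N9, C2, C1 closes back on C4, and the product as drawn is a five-membered ring. C4-N8 drops to a single bond. C1-C2 drops to a single bond. N8-N9 is drawn as a double bond on both sides of the arrow, and the formal charges are gone from the product. The carbon bearing sulfur ends up next to C4, and the methylene carbon ends up next to N9. C4 now holds four single bonds, to the ester carbon, the cyano carbon, N8 and C1, and both C4 and C1 are drawn as stereocentres.

That is the whole step as the structures give it, and its height is a question for the calculation.

Energies are electronic, at B3LYP-D3(BJ)/def2-SVP; the barrier is counted from the complex of the two partners; each number in a solvent rests on single points at the gas-phase geometries and is set against the gas phase; 0.5 kcal/mol or less counts as about the same. For this ring closure the calculation finds a barrier of 22.5 kcal/mol in the gas phase. With the conductor-like model, acetonitrile lowers the barrier by 0.8 kcal/mol; toluene lowers it by 0.4 kcal/mol: the second counts as about the same as in the gas phase. With SMD, acetonitrile lowers the barrier by 1.7 kcal/mol; toluene lowers it by 1.0 kcal/mol. For acetonitrile SMD leaves the barrier 0.9 kcal/mol below the conductor-like model's, the larger of the two gaps between the models. By charge is meant the IAO charge. The labelled atoms are C4, which bears the ester and cyano groups, the nitrogens N8 and N9, and the alkene carbons C1 and C2; the bonds that change at them are C4-C1, N9-C2, C4-N8, C1-C2 and N8-N9. At the transition state the labelled atoms bear 0.28 e less charge, signs aside, than at the reactant end of the path. Take 100 steps computed alike whose labelled atoms bear over 0.10 e less charge, signs aside, at the transition state: acetonitrile in the conductor-like model lowers the barrier in 31 of them, leaves it about the same in 36 and raises it in 33; this step is among the 31 with the lower barrier; in SMD acetonitrile lowers this step's barrier.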